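The groups at the reacting atoms can be read off the structures as drawn: `O=c1o[cH:8][cH:9][cH:6][c:3]1C(F)(F)F.CS[C:7]#[C:1]C>>CS[C:7]1=[C:1](C)[C@@H:8]2OC(=O)[C@@:3]1(C(F)(F)F)[CH:6]=[CH:9]2`. The step drawn here, read from left to right, is a Diels-Alder reaction of a 2-pyrone with an alkyne.

The pyrone is a six-membered ring that holds one oxygen atom, a carbonyl group and four further carbons, and those four form the chain C3, C6, C9, C8. C3 carries the trifluoromethyl group, bears no hydrogen and stands next to the carbon of the ring carbonyl group. C8, at the other end of the chain, carries one hydrogen and is bonded to the ring oxygen, which links it to that same carbonyl carbon. C6 and C9 each carry one hydrogen. In the alkyne, C7 carries the methylthio group, bonded through its sulfur, and C1 carries a methyl group. Neither alkyne carbon bears a hydrogen.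

Two bonds form. C3-C7 forms between the carbon with the trifluoromethyl group and the carbon with the methylthio group. C8-C1 forms between the carbon next to the ring oxygen and the carbon with the methyl group. No bond breaks in this step. C7-C1 drops to a double bond. Written with alternating bonds, the pyrone has its double bonds at C3-C6 and C9-C8. C3-C6 drops to a single bond, C9-C8 drops to a single bond, and C6-C9 rises to a double bond.

In the product, C3 holds the trifluoromethyl group, the carbonyl carbon, C6 and C7. C8 holds its hydrogen, the ring oxygen, C9 and C1. These two atoms are linked by three bridges of two atoms each: C7 with C1, C6 with C9, and the carbonyl carbon with the ring oxygen. Both are stereocentres as drawn. The methylthio group remains on C7 and the methyl group on C1, so the carbon with the methylthio group ends up next to the carbon with the trifluoromethyl group.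

Energies are electronic, at B3LYP-D3(BJ)/def2-SVP in the gas phase, counted from the complex of the two partners; how far a bond has come means the share made of its change in Wiberg bond order between the path's two ends. 25.9 kcal/mol is the barrier, -26.1 kcal/mol the reaction energy. The saddle point has C3-C7 at 2.95 Å (bond order 0.13) and C8-C1 at 1.90 Å (bond order 0.52). On the mean the two forming bonds have come 33% of their way at the saddle point; the 157 steps of its class computed alike show a median of 33%, eight of ten between 31% and 35%: this step lies inside that span. These steps split at their median reaction energy, -31.9 kcal/mol: the more downhill half has its saddle points at a median of 32%, the other half at 34%: in this class the bonds have come less far at the saddle points of the more downhill steps; this step is of the less downhill half. The 154 classes computed alike, cut in three by their median reaction energies: in the most downhill third (-108.0 kcal/mol to -35.0 kcal/mol) the classes' saddle points lie at a median of 26%, in the middle third at 39%, in the third at the uphill end (-10.0 kcal/mol to +38.3 kcal/mol) at 51%; this step's class, at -31.9 kcal/mol, is of the middle third; for related steps textbooks know this direction, the more downhill the earlier the saddle point, as the Hammond postulate. A next step of this step's class has 2 points to allow for around the class's median: eight of ten or more of its steps keep within that; less far the more downhill that next step is.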